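The forecaster could see the reaction as drawn, `C/[N:3]=[N+:4](\C)[N-:6]C(=O)CC#N.FC(F)(F)[C:9]#[CH:7]>>C[N:3]1[N:4](C)[N:6](C(=O)CC#N)[CH:7]=[C:9]1C(F)(F)F`, and it had the list of bonds that change, the level, the medium and what was asked. It could see no number of the calculation. Energies and lengths stayed hidden from it.

The step drawn here, read from left to right, is a 1,3-dipolar cycloaddition of an azimine to an alkyne.

Partner A is `C/[N:3]=[N+:4](\C)[N-:6]C(=O)CC#N`, which bears N3, N4 and N6, and partner B is `[CH:7]#[C:9]C(F)(F)F`, which bears C7 and C9.

What do the drawn structures fix? N3 carries a methyl group and is double-bonded to N4. N4 carries the second methyl group and a formal positive charge. N6 carries the formal negative charge and an acyl group whose chain ends in a cyano group. In partner B a triple bond joins C9, which bears the trifluoromethyl group, to C7, which bears the hydrogen. N3-C9 forms and N6-C7 forms, and these two new bonds close a five-membered ring of N3, N4, N6, C7 and C9. N3-N4 drops to a single bond. In the product C7 and C9 are joined by a double bond.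

How high should the barrier be, judged from that drawing alone? The forecaster reasoned that the acyl group on N6 would drain negative charge into the carbonyl and deactivate the dipole to some degree. It thought the alkyne electron-poor and judged the orbital matching to be only moderate. It also assumed that the loss of translational and rotational freedom would add to the free-energy cost. The forecaster inferred a figure for the climb above the complex of the two partners from these three points.

How long should the forming bonds be at the saddle point? The forecaster reasoned that the trifluoromethyl group would polarise the alkyne and make C7 the more electrophilic site, since bonding there would place developing negative character on C9 next to that group. It also judged C7 the less hindered carbon. It expected N6-C7 to be the shorter contact and N3-C9 the longer one.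

What sort of transition state would that make? The forecaster judged that both forming bonds would still be long at that point. It concluded that the transition state would be central along the path.

The calculation locates the saddle point with a single imaginary frequency of 339i cm-1. Along the path the bonds change in one stage. N3-C9 makes up 43% of the stretching of the two forming bonds in the imaginary mode, and N6-C7 makes up 57% of the stretching of the two forming bonds in the imaginary mode.

Now the height of the climb. What follows is free energy (low modes after Grimme, 1 atm) at M06-2X/def2-TZVP on geometries from B3LYP-D3(BJ)/def2-SVP in the gas phase wherever nothing else is named, with each barrier counted from the complex of the two partners. With the saddle point and the minima on both sides kept as optimised at B3LYP-D3(BJ)/def2-SVP, the barrier in free energy (low modes after Grimme, 1 atm) above the complex of the two partners in the gas phase comes to 13.9 kcal/mol at B3LYP-D3(BJ)/def2-SVP, 15.9 kcal/mol at B3LYP/6-31G(d), 13.5 kcal/mol at PBE0-D3(BJ)/def2-TZVP, 18.1 kcal/mol at ωB97X-D/def2-TZVP and 16.9 kcal/mol at M06-2X/def2-TZVP. The blind forecast of 22.0 kcal/mol for the barrier in free energy (low modes after Grimme, 1 atm) above the complex of the two partners at M06-2X/def2-TZVP//B3LYP-D3(BJ)/def2-SVP in the gas phase was 5.1 kcal/mol too high.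

What does the saddle point ask of each partner? The electronic distortion energy of partner B at B3LYP-D3(BJ)/def2-SVP in the gas phase, 10.5 kcal/mol, is larger than that of partner A, 9.4 kcal/mol. Once in that shape, the two partners meet with an electronic interaction energy of -18.9 kcal/mol between the two distorted partners at the transition state at B3LYP-D3(BJ)/def2-SVP in the gas phase.

Where do the frontier orbitals lie? Partner A has the HOMO of partner A at -6.9 eV at B3LYP-D3(BJ)/def2-SVP and the LUMO of partner A at -2.3 eV at B3LYP-D3(BJ)/def2-SVP. Partner B has the HOMO of partner B at -8.9 eV at B3LYP-D3(BJ)/def2-SVP and the LUMO of partner B at -0.3 eV at B3LYP-D3(BJ)/def2-SVP. The gap from the HOMO of partner A to the LUMO of partner B at B3LYP-D3(BJ)/def2-SVP, 6.6 eV, and the gap from the HOMO of partner B to the LUMO of partner A at B3LYP-D3(BJ)/def2-SVP, 6.6 eV, are about the same.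

What does the whole step come to? The calculation puts it at a -45.9 kcal/mol reaction energy in free energy (low modes after Grimme, 1 atm) between the minima at the two ends of the path at M06-2X/def2-TZVP//B3LYP-D3(BJ)/def2-SVP in the gas phase.

How long are the two forming bonds at the saddle point? The optimised structure has N3-C9 measuring 2.16 Å at the transition state. The forecast of 2.40 Å for N3-C9 was 0.24 Å too long. Beside it stands N6-C7 measuring 2.10 Å. The forecast of 2.12 Å for N6-C7 was 0.02 Å too long, which counts as a hit. The finished ring has N3-C9 measuring 1.40 Å at the product end of the path and N6-C7 measuring 1.43 Å.

Charges are IAO charges and bond orders are Wiberg bond orders in the IAO basis, at B3LYP-D3(BJ)/def2-SVP. How far have the bonds come at the saddle point? It carries a bond order of 0.33 for N3-C9 at the transition state and a bond order of 0.34 for N6-C7. The other three changing bonds show a bond order of 1.36 for N3-N4, a bond order of 2.45 for C9-C7 and a bond order of 1.23 for N4-N6. Set against the whole path, N3-C9 has made 29% of its change in bond order, and N6-C7 has made 32% of its change in bond order. Read as one figure, the two forming bonds have made 31% of their change in bond order on average. Side by side, at the transition state, N6-C7 and N3-C9 are about equally far along. The blind forecast that the transition state would be central does not hold: this is an early transition state.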